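`F[B-:7](F)([CH2:6][CH:9]=[CH2:1])[N+:3](CC1CCC1)=[CH2:2]`

Let us start with what is bonded to what. Boron B7 carries two fluorines, an allyl group through its methylene carbon C6, and the nitrogen N3, and it bears the formal minus charge. N3 bears the formal plus charge, a cyclobutylmethyl group and a double bond to the methylene carbon C2. The other end of the allyl group, C1, is a terminal alkene carbon joined to C9. On the board we have the step as drawn: `F[B-:7](F)([CH2:6][CH:9]=[CH2:1])[N+:3](CC1CCC1)=[CH2:2]>>F[B:7](F)[N:3](CC1CCC1)[CH2:2][CH2:1][CH:9]=[CH2:6]`. C1-C2 forms and C6-B7 breaks. C1-C9 drops to a single bond, C9-C6 rises to a double bond, and N3-C2 drops to a single bond. As drawn, from left to right, this step is a transfer of the allyl group from boron to the imine carbon within the adduct of an allylborane with an imine, over a ring of six, giving an aminoborane.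

We locate the saddle point and the minima on both sides by optimising at B3LYP-D3(BJ)/def2-SVP, and every other level we use is a single point on those geometries. At the saddle point the reacting atoms form a ring of six atoms, in the boat form. That leaves us with questions for the board. How high is the barrier at the level of the geometries? What does going to each other level do to that barrier? And what does the reaction energy come to at each level?

The setting, unless another is named: electronic energy, B3LYP-D3(BJ)/def2-SVP, the gas phase, with a barrier measured from the reactant at its lowest located minimum. We take the other levels one functional after another, and one basis set after another. The same basis set comes first, and in electronic energy in the gas phase, the change from B3LYP-D3(BJ)/def2-SVP to B3LYP/def2-SVP//B3LYP-D3(BJ)/def2-SVP raises the barrier, counted from the reactant at its lowest located minimum, by 1.6 kcal/mol. We turn to a new basis set next, and in electronic energy in the gas phase, the change from B3LYP-D3(BJ)/def2-SVP to B3LYP-D3(BJ)/def2-TZVP//B3LYP-D3(BJ)/def2-SVP raises the barrier, counted from the reactant at its lowest located minimum, by 1.5 kcal/mol. A second functional now comes in with its own basis set, and in electronic energy in the gas phase, the change from B3LYP-D3(BJ)/def2-SVP to M06-2X/6-31G(d)//B3LYP-D3(BJ)/def2-SVP raises the barrier, counted from the reactant at its lowest located minimum, by 2.1 kcal/mol. That second functional then takes the basis set we have just tried, and in electronic energy in the gas phase, the change from B3LYP-D3(BJ)/def2-SVP to M06-2X/def2-TZVP//B3LYP-D3(BJ)/def2-SVP raises the barrier, counted from the reactant at its lowest located minimum, by 3.5 kcal/mol.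

Now the barriers themselves. Level after level on the same structures (the saddle point and the minima on both sides, from B3LYP-D3(BJ)/def2-SVP), the barrier in electronic energy above the reactant at its lowest located minimum in the gas phase reads 11.8 kcal/mol at B3LYP-D3(BJ)/def2-SVP, 13.4 kcal/mol at B3LYP/def2-SVP, 13.3 kcal/mol at B3LYP-D3(BJ)/def2-TZVP, 13.9 kcal/mol at M06-2X/6-31G(d) and 15.3 kcal/mol at M06-2X/def2-TZVP.

Now the reaction energies, in the same order of levels. The calculation gives a reaction energy that comes to -24.2 kcal/mol between the reactant and the product, each at its lowest located minimum, in electronic energy at B3LYP-D3(BJ)/def2-SVP in the gas phase. The first single point brings a reaction energy that comes to -25.0 kcal/mol between the reactant and the product, each at its lowest located minimum, in electronic energy at B3LYP/def2-SVP//B3LYP-D3(BJ)/def2-SVP in the gas phase. Next on the board stands a reaction energy that comes to -23.7 kcal/mol between the reactant and the product, each at its lowest located minimum, in electronic energy at B3LYP-D3(BJ)/def2-TZVP//B3LYP-D3(BJ)/def2-SVP in the gas phase. Then we write down a reaction energy that comes to -25.6 kcal/mol between the reactant and the product, each at its lowest located minimum, in electronic energy at M06-2X/6-31G(d)//B3LYP-D3(BJ)/def2-SVP in the gas phase. The final entry is a reaction energy that comes to -24.9 kcal/mol between the reactant and the product, each at its lowest located minimum, in electronic energy at M06-2X/def2-TZVP//B3LYP-D3(BJ)/def2-SVP in the gas phase.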